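The bonds that have to be made in `C/[N:3]=[N+:1](\C)[N-:5]C1CCC1.Cl[C:6]#[CH:4]>>C[N:3]1[N:1](C)[N:5](C2CCC2)[C:6](Cl)=[CH:4]1` are N3-C4 and N5-C6, and the bonds that have to give way are the double bond N3-N1 and the triple bond C4-C6, neither of which is severed outright. The step drawn here, read from left to right, is a 1,3-dipolar cycloaddition of an azimine to an alkyne. The azimine `C/[N:3]=[N+:1](\C)[N-:5]C1CCC1` has an open chain of three nitrogen atoms, N3, N1 and N5. N3 is formally neutral, carries a methyl group and is joined to N1 by a double bond. N1 carries the formal positive charge and a second methyl group. N5 is joined to N1 by a single bond and carries the formal negative charge and a cyclobutyl group, a saturated ring of four carbon atoms. The two ends of the chain, N3 and N5, are the atoms that take up the new bonds. The alkyne is chloroethyne, `Cl[C:6]#[CH:4]`, with two carbon atoms joined by a triple bond: C6 bears the chlorine atom and C4 bears the hydrogen atom. As drawn, N3 pairs with the hydrogen-bearing carbon C4, and N5 pairs with the chlorine-bearing carbon C6. In the same step, N3-C4 forms, N5-C6 forms, N3-N1 drops to a single bond and C4-C6 drops to a double bond. New in `C[N:3]1[N:1](C)[N:5](C2CCC2)[C:6](Cl)=[CH:4]1` is a five-membered ring of N3, N1, N5, C6 and C4, in which no atom bears a formal charge and each nitrogen atom keeps its own substituent. Geometries from B3LYP-D3(BJ)/def2-SVP; on them electronic energies in the gas phase, barriers from the separated molecules. From M06-2X/def2-TZVP to ωB97M-V/def2-TZVP this step's barrier goes from 17.5 kcal/mol to 16.7 kcal/mol: by -0.8 kcal/mol. Among the 255 steps of its class computed alike the median move is -0.9 kcal/mol; between -1.7 kcal/mol and -0.2 kcal/mol lie eight of ten: this step lies inside that span. Add the class's median to a barrier at M06-2X/def2-TZVP: in eight of ten or more of these steps the sum lay within 0.8 kcal/mol of the barrier at ωB97M-V/def2-TZVP; on a next step of the class allow for as much. Held against this step: the sum, 16.6 kcal/mol, lies 0.1 kcal/mol from the barrier at ωB97M-V/def2-TZVP, 16.7 kcal/mol: inside the allowance.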